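A: Begin with what the forecaster could see: the drawn structures, the bonds that change, and the question. It saw no number of the calculation. The reactant is `[H]/N=[C:2](\[C:8](=O)O)[CH:7](C)[N:5](C)C`, and the products are `C[CH:7]=[C:2]=N` and `C[N:5](C)[C:8](=O)O`.

B: Read the bonds off for me.

A: In the reactant C2 carries the carboxyl carbon C8 and the carbon C7, and C7 carries the dimethylamino nitrogen N5. In the products N5 sits on C8. The bond N5-C8 forms. The bond C8-C2 breaks. The bond C7-N5 breaks. The bond C7-C2 rises to a double bond. The reacting atoms N5, C7, C2 and C8 make a ring of four atoms at the transition state.

B: How did the forecaster argue from that?

A: The forecaster reasoned that two sigma bonds must give way in a tight four-centre arrangement, and it expected such a step to cost a great deal. It thought that the cumulene product would be high in energy, so the transition state should look like the products.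

B: And the lengths?

A: The forecaster pictured the carboxyl group as shifting from C2 to N5, and C8-C2 should then be clearly stretched. It expected C7-N5 to be stretched further than that, since the forecaster thought of N5 as an ammonium-like leaving group. For the barrier the forecaster argued that the four-membered ring and the double cleavage would put it well above the energy of reaction.

The RGD1 data set gives the saddle point and the energies: electronic energies at B3LYP-D3/TZVP in the gas phase, each side as the set optimised it, each molecule on its own. Ours, on the set's geometries, are the bond orders (Wiberg, IAO basis) and the IAO charges, at B3LYP-D3(BJ)/def2-SVP. The set assigned the saddle point to this reaction with a trained classifier, and it reports no path followed from it at a DFT level.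

B: Take the geometry at the saddle point, bond by bond.

A: The optimised structure has an N5-C8 distance of 1.53 Å at the transition state. For the bond from the carboxyl carbon to C2 it has a C8-C2 distance of 1.80 Å. On that length: the forecast of 2.00 Å for C8-C2 is 0.20 Å longer than the calculated value.

B: Next the bond between C7 and the nitrogen.

A: There the calculation finds a C7-N5 distance of 2.27 Å. The forecast of 2.20 Å for C7-N5 is 0.07 Å shorter than the calculated value and counts as a hit.

B: What do the bond orders say about the two breaking bonds?

A: Set side by side, the bond order of C8-C2 at the transition state, 0.52, is larger than that of C7-N5, 0.27. The new bond appears as N5-C8 with a bond order of 0.83 at the transition state, and the carbon-carbon bond that stays appears as C7-C2 with a bond order of 1.25.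

B: How far has each bond come?

A: In shares of the change: N5-C8 has made 70% of its change in bond order, and C7-N5 has made 72% of its change in bond order. For the third bond, C8-C2 has made 44% of its change in bond order. C7-N5 is further along than C8-C2 at the transition state.

B: And the average?

A: Over the set, the three forming and breaking bonds have made 62% of their change in bond order on average at the transition state. As to the position of the saddle point: the blind forecast that the transition state would be late holds: the transition state is late.

B: Now the energies. Give me the two sides and the way back, then the barrier.

A: Between the two sides the data set has a 9.4 kcal/mol reaction energy. For the back reaction there is a reverse barrier of 58.1 kcal/mol above the separate products.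

B: And forward?

A: The forward step has a 67.5 kcal/mol barrier above the reactant. Regarding that height, the blind forecast of 70.0 kcal/mol for the barrier lies 2.5 kcal/mol over the calculated value.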